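`C[C:9]1=[CH:7][C:4](=O)[C@:5]1(C)C1OCCO1`

Which bonds have to be made and broken between C4, C5, C7 and C9 in `C[C:9]1=[CH:7][C:4](=O)[C@:5]1(C)C1OCCO1>>C/[C:9]([CH:7]=[C:4]=O)=[C:5](\C)C1OCCO1`, and what barrier does this step have?

The step drawn here, read from left to right, is an electrocyclic ring opening of a cyclobutenone to a vinylketene.

The one bond that breaks is C4-C5, a single bond of the ring. No bond forms between atoms that are unbonded in the reactant, and the three remaining changes are changes of order among the same carbons. C4-C7 rises to a double bond, C9-C5 rises to a double bond, and C7-C9 drops to a single bond.

The reactant has a four-membered ring made of carbon atoms alone. Going round that ring, the atoms are C9, C7, C4 and C5, and C5 is bonded back to C9. C9 carries a methyl group and a double bond to C7, and C7 carries one hydrogen. C4 is the carbonyl carbon, with its oxygen outside the ring. C5 is a quaternary carbon, drawn as a stereocentre: in the ring it is bonded to C4 and C9, and outside the ring it bears a methyl group and a dioxolane. That dioxolane is a five-membered ring with two oxygen atoms, joined to C5 through the acetal carbon between those two oxygens. The dioxolane and the two methyl groups stand on the same atoms on both sides of the arrow.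

The product is an open chain. What is new in it is a ketene unit, in which C4 carries double bonds to C7 and to its oxygen, and a carbon-carbon double bond between C9 and C5. C5 now bears that double bond, its methyl group and the dioxolane.

Counted from the reactant at its lowest located minimum; in this class one molecule passes through the saddle point; all at B3LYP-D3(BJ)/def2-SVP, geometries and harmonic frequencies too, as an ideal gas at 298.15 K and 1 atm.

From electronic to Gibbs free energy a barrier adds three changes: zero-point energy, thermal enthalpy, and entropy times minus the temperature.

The barrier goes from 29.5 kcal/mol in electronic energy to 27.2 kcal/mol in free energy: by -2.3 kcal/mol.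

By itself the entropy term is -0.6 kcal/mol: on one molecule's way to the saddle point, translation and nearly all rotation stay as they were.

Four in five of 606 counted reactions of the class show a correction from -2.4 kcal/mol to -1.3 kcal/mol, median -1.8 kcal/mol; here it lies inside that range.

A margin of 0.6 kcal/mol around the electronic barrier less 1.8 kcal/mol took in at least four in five of these reactions: keep it for a further reaction.

For this reaction the median correction gives 27.7 kcal/mol, the computed barrier 27.2 kcal/mol: a gap of 0.5 kcal/mol, inside the margin.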